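`[H]/N=C1\C[C:5](=O)[N:14]1[CH3:6].[CH2:2]=[CH2:11]>>[H]/N=C(\C[C:5](=O)[CH2:11][CH3:2])[N:14]=[CH2:6]` is the first reaction, and `C[CH:13]=[O:1].C/[CH:9]=[CH:4]/N>>C[C@H:13]1[O:1][C@@H:9](C)[C@@H:4]1N` is the second reaction. I take both the way I take any scheme in a notebook: left side, right side, then what has moved.

Start with the first reaction. On the left stand the ring compound `[H]/N=C1\C[C:5](=O)[N:14]1[CH3:6]` and ethylene, `[CH2:2]=[CH2:11]`. The ring compound has a ring of four atoms: N14, the carbonyl carbon C5, a methylene carbon, and a carbon that carries an imine outside the ring, with a hydrogen on the imine nitrogen. N14 is an amide nitrogen, and it also carries a methyl group, C6. H6 is one of the hydrogens of that methyl group. Ethylene is plain: C2 and C11 joined by a double bond, with hydrogens on both.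

Where does H6 go? C6-H6 breaks and C2-H6 forms, which moves that hydrogen from the methyl group onto an ethylene carbon. The ring opens at the amide: C5-N14 breaks. C11-C5 forms, which hangs the ethylene unit on the carbonyl carbon. C6-N14 rises to a double bond, and C11-C2 drops to a single bond. At the saddle point the reacting atoms form a ring of six atoms: H6, C2, C11, C5, N14 and C6.

The right side, `[H]/N=C(\C[C:5](=O)[CH2:11][CH3:2])[N:14]=[CH2:6]`, is an open chain. C5 keeps its oxygen and is now a ketone carbon, with an ethyl group built from C11 and C2 on one side. On its other side sits the old ring methylene, which leads to the imine carbon. The imine nitrogen and its hydrogen come through untouched. What is new at the end is the ethyl ketone and a methylene group on N14, joined to it by a double bond; the ring of four atoms is gone.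

All barriers here stand at ωB97M-V/def2-TZVP on geometries from B3LYP-D3(BJ)/def2-SVP in the gas phase; each barrier is counted from the separated molecules. A frequency calculation at B3LYP-D3(BJ)/def2-SVP gives the zero-point and thermal terms; the temperature is 298.15 K. The barrier of the first reaction, kind by kind, in kcal/mol: 58.5 (electronic energy), 58.4 (with zero-point energy), 57.2 (enthalpy), 70.2 (free energy, harmonic, 1 atm), 68.2 (free energy, low modes after Grimme, 1 M).

The second reaction has different starting materials. One is acetaldehyde, `C[CH:13]=[O:1]`, whose carbonyl is C13 and O1, with a methyl group and a hydrogen on C13. The other is `C/[CH:9]=[CH:4]/N`, a chain with a double bond between C9 and C4, a methyl group on C9 and an amino group on C4. The hydrogens here sit on the two methyl groups, on C13, C9 and C4, and on the amino nitrogen.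

Two bonds form: C13-C4 and O1-C9. C4-C9 drops to a single bond, and C13-O1 drops to a single bond. At the saddle point the reacting atoms form a ring of four atoms: C13, C4, C9 and O1.

The right side, `C[C@@H:9]1[O:1][C@H:13](C)[C@H:4]1N`, is a ring of four atoms, three carbons and the oxygen O1. C13 and C9 each carry a methyl group, and C4 carries the amino group. The product is drawn with a set configuration at C13, C9 and C4. What is new at the end is that ring with an oxygen in it, while the carbonyl and the carbon-carbon double bond are gone. Every hydrogen ends on the atom that held it at the start.

The barrier of the second reaction, kind by kind, in kcal/mol: 57.7 (electronic energy), 58.6 (with zero-point energy), 57.8 (enthalpy), 70.7 (free energy, harmonic, 1 atm), 68.9 (free energy, low modes after Grimme, 1 M).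

From 1 atm to 1 M both free-energy barriers fall by 1.9 kcal/mol at 298.15 K (RT ln 24.46): in each reaction two molecules become one saddle point. The low modes' treatment after Grimme moves the first reaction's barrier by -0.1 and the second's by +0.1 kcal/mol in the last step, apart from the standard state.

Back to the drawings. Each reaction makes two new bonds, and each new bond joins atoms drawn apart on the left side. Each also has a carbon-carbon double bond on the left that ends up single on the right. From there the schemes part ways. The first reaction opens a ring of four atoms, and the second reaction closes one. The first reaction ends in an open chain with a ketone and two carbon-nitrogen double bonds, and the second reaction ends in a ring with an ether oxygen and an amino group. The first reaction carries two nitrogens, the second reaction one. Laid side by side, one or more of the bonds that form or break in the first reaction end at a hydrogen atom, in the second reaction none does; both start from two molecules and end as one; the two are paired because their electronic barriers lie within 5.0 kcal/mol, their heavy atoms within three, they share no molecule and are not of one class. In electronic energy and in free energy (low modes after Grimme, 1 M) alike the two barriers lie within 1.0 kcal/mol of each other. Step by step, the first reaction's barrier less the second's changes by -1.0 with zero-point energy, by -0.4 on the way to enthalpy, by +0.1 on the way to free energy and by -0.2 kcal/mol in the last step: together -1.5 kcal/mol, from +0.8 kcal/mol in electronic energy to -0.7 kcal/mol in free energy (low modes after Grimme, 1 M); a plus raises the first reaction's barrier against the second's. Of the four steps zero-point energy moves the gap most; that step leads in 57 of every 100 pairs of this kind (a hydrogen at the changing bonds in one reaction alone; both from two molecules to one) chosen as this one is, computed alike, in which one step leads at all. With zero-point energy the first reaction's barrier changes by -0.1 and the second reaction's by +0.9 kcal/mol: the lower step is the first reaction's.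

On the page, C6-H6 is a bond of the methyl group on N14 of the ring compound. Counted off the drawings, the first reaction has ten bonds to hydrogen at its start and the second eleven. Above 2,500 cm-1 the first reaction has ten modes in the two separate molecules and nine at the saddle point, the second eleven and eleven; in both the first count equals the number of bonds to hydrogen atoms; in the first reaction one bond to hydrogen breaks, C6-H6, and one such mode is missing at the saddle point; in the second reaction none breaks and none is missing. The modes above 2,500 cm-1 move the first reaction's barrier by -4.4 and the second's by -0.1 kcal/mol: the first reaction's part is the lower; all other modes together move the first's by +4.3 and the second's by +1.0 kcal/mol. What the modes above 2,500 cm-1 take in the first reaction, all other modes together about give back. The zero-point step is the lower where a hydrogen is among the atoms whose bonds form or break, as in 67 of 100 pairs of this kind; here every pair of the kind is counted, whichever step leads, and only the two zero-point steps are compared.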